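The question is which bonds change in this step between an azine and an alkene, and how high its barrier stands.

In the azine `C[c:2]1[n:5][n:3][cH:1][n:4][n:6]1`, C2 bears a methyl group and C1 bears a hydrogen. Each of these two carbons has two ring nitrogens as neighbours: N5 and N6 at C2, N3 and N4 at C1. The ring runs C1, N3, N5, C2, N6, N4 and back to C1, and C1 and C2 stand opposite each other in it. In the alkene `CC/[CH:7]=[CH:8]/[N+](=O)[O-]`, C7 and C8 are the two carbons of the C8-C7 double bond: C7 bears an ethyl group and a hydrogen, and C8 bears a nitro group and a hydrogen. The whole step reads `C[c:2]1[n:5][n:3][cH:1][n:4][n:6]1.CC/[CH:7]=[CH:8]/[N+](=O)[O-]>>CC[C@@H:7]1[C@H:1]2[N:3]=[N:5][C@:2](C)([N:6]=[N:4]2)[C@H:8]1[N+](=O)[O-]`.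

As drawn, from left to right, this step is a Diels-Alder reaction of an azine with an alkene.

Two bonds form. C2-C8 forms between the methyl-bearing carbon of the azine and the nitro-bearing carbon of the alkene, and C1-C7 forms between the hydrogen-bearing carbon of the azine and the ethyl-bearing carbon of the alkene. C8-C7 drops to a single bond. Each of C2-N5, C2-N6, N3-C1 and N4-C1 drops to a single bond. N5-N3 rises to a double bond, and N6-N4 rises to a double bond.

The product `CC[C@@H:7]1[C@H:1]2[N:3]=[N:5][C@:2](C)([N:6]=[N:4]2)[C@H:8]1[N+](=O)[O-]` is a bicycle with C1 and C2 as its bridgeheads, linked by three bridges of two atoms each: the nitrogen pair N5-N3, the nitrogen pair N6-N4 and the carbon pair C8-C7. C1 now bears its hydrogen, C2 its methyl group, C7 its ethyl group and C8 its nitro group, and all four of these carbons have only single bonds.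

Electronic energies in the gas phase, barriers from the separated molecules; both levels on geometries from B3LYP-D3(BJ)/def2-SVP.

From B3LYP-D3(BJ)/def2-SVP to B3LYP-D3(BJ)/def2-TZVP this step's barrier goes from 12.5 kcal/mol to 17.4 kcal/mol: by +4.9 kcal/mol.

Of its class 221 steps are computed alike: for them that move has a median of +4.3 kcal/mol, and eight of ten lie between +3.6 kcal/mol and +5.5 kcal/mol: this step lies inside that span.

A next step of this class computed alike: its barrier at B3LYP-D3(BJ)/def2-SVP plus the class's median, give or take 1.2 kcal/mol, is what to expect at B3LYP-D3(BJ)/def2-TZVP: it held in eight of ten or more of these steps.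

Held against this step: the sum, 16.8 kcal/mol, lies 0.6 kcal/mol from the barrier at B3LYP-D3(BJ)/def2-TZVP, 17.4 kcal/mol: inside the allowance.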